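`[CH2:5]=[O+:6][O-:1].c1ccc(S[CH:4]=[CH2:9])cc1>>c1ccc(S[CH:4]2[CH2:5][O:6][O:1][CH2:9]2)cc1`

`[CH2:5]=[O+:6][O-:1].CC(C)(C)[CH:4]=[CH2:9]>>CC(C)(C)[CH:4]1[CH2:5][O:6][O:1][CH2:9]1`

The pair shown is made of two reactions of a single class: from left to right as drawn, a 1,3-dipolar cycloaddition of a carbonyl oxide to an alkene each time.

The single change between the two structures is one group: a phenylthio group, joined through its sulfur, in the phenylthio member, and a tert-butyl group, joined through its quaternary carbon, in the tert-butyl member. On the left-hand side of each reaction stand two separate molecules. One is the carbonyl oxide, with C5 double-bonded to O6, a formal plus charge on O6 and a formal minus charge on O1. The other is the alkene, whose double bond joins C4 and C9. On the right-hand side stands one molecule, a five-membered ring of three carbons and two adjacent oxygens. In both reactions the right-hand side has two new bonds, C5-C4 and O1-C9. C5-O6 drops to a single bond, and C4-C9 drops to a single bond. Both formal charges are gone. The changed group sits on C4 on both sides, directly on an atom whose bonds change: on the left-hand side C4 is an alkene carbon, and on the right-hand side it is a ring carbon bonded to C5 and C9.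

Right-hand side less left-hand side, taken between the separate, relaxed molecules of the two sides: that is either member's reaction energy; the four reaction energies are electronic energies, computed at B3LYP-D3(BJ)/def2-SVP; the four numbers rest on the structures optimised in the gas phase; two reaction energies within 1.0 kcal/mol of each other are too close to call; otherwise the more negative one is named as the lower.

In the gas phase, -65.3 kcal/mol is computed as the reaction energy of the phenylthio member, -66.7 kcal/mol as that of the tert-butyl member; the two differ by 1.4 kcal/mol, with the tert-butyl member the lower.

For the reaction energy in a conductor-like polarizable continuum model of acetonitrile the calculation returns -60.8 kcal/mol for the phenylthio member and -63.0 kcal/mol for the tert-butyl member, so that the tert-butyl member lies 2.2 kcal/mol lower.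

Run the tert-butyl member's reaction forwards and the phenylthio member's backwards, on paper: the energy of that exchange is the tert-butyl member's reaction energy less the phenylthio member's.

Between the gas phase and the conductor-like model of acetonitrile the shifts in reaction energy are +4.5 kcal/mol for the phenylthio member, +3.7 kcal/mol for the tert-butyl member; that takes the difference from -1.4 kcal/mol to -2.2 kcal/mol: a change of 0.8 kcal/mol.

For 196 pairs from 175 reactions of the class, by size, reaction energies shift by 4.6 kcal/mol in the median and differences change by 0.6 kcal/mol; eight in ten differences change by no more than 1.1 kcal/mol; a lower member is named in the gas phase in 136 pairs; in the conductor-like model of acetonitrile that member stays lower in 127, gives way in none, and the call is too close in 9; this pair is part of that count.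

For a pair of the class that was not counted, no correction is applied: the difference in the gas phase is taken over in the conductor-like model of acetonitrile, and eight times out of ten that misses by 1.1 kcal/mol or less; of the 136 ranked pairs the ranking survives in 127; one reaction energy alone shifts by 4.6 kcal/mol in the median, at least double the 0.6 kcal/mol of a difference; the 1.1 kcal/mol reflects how the differences scatter, not how accurate the continuum model is.

This pair's own difference changes by 0.8 kcal/mol between the two settings, within the rule's 1.1 kcal/mol; and the tert-butyl member keeps the lower reaction energy from the gas phase to the conductor-like model of acetonitrile.

How often such an estimate holds was counted on some computed cases of the class; for further cases it may hold less often.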